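Start with the groups around the reacting atoms in the step in front of you: `C1CC1[N+:2](=[CH2:4])[O-:6].COC[N:8]=[CH2:3]>>COC[N:8]1[CH2:4][N:2](C2CC2)[O:6][CH2:3]1`. The step drawn here, read from left to right, is a 1,3-dipolar cycloaddition of a nitrone to an imine. What sits on N2? You find a cyclopropyl group, a three-membered carbon ring joined through one of its carbons, and beside it O6 and the methylene carbon C4. N2 carries the formal positive charge, O6 carries the formal negative charge, and C4 is double-bonded to N2. And the partner? The imine has a methoxymethyl group on N8, and its methylene end C3 is double-bonded to N8. Each of C4 and C3 carries two hydrogens and nothing else beyond its nitrogen. What do you get on the right? You get one neutral molecule, a saturated ring of five atoms, with both formal charges gone. Which bonds are new? C4-N8 forms and O6-C3 forms. And what is gone? Two double bonds: C4-N2 drops to a single bond, and N8-C3 drops to a single bond. In the product, C4 stands between the two nitrogens N2 and N8, and C3 stands between O6 and N8. Only the level of the energy changes: the geometries are those of B3LYP-D3(BJ)/def2-SVP; a reaction energy is the difference between the separate, relaxed molecules of the two sides; the energies are electronic, in the gas phase. This step's reaction energy reads -20.0 kcal/mol at B3LYP/def2-SVP and -26.2 kcal/mol at B3LYP-D3(BJ)/def2-SVP: a shift of -6.2 kcal/mol. Within the class, over 73 counted steps, shifts run from -8.5 kcal/mol to -6.2 kcal/mol in eight cases of ten, with a median of -7.5 kcal/mol; among those counted, this step lies at the upper end of that span. With a further step of this class in hand, its reaction energy at B3LYP/def2-SVP less 7.5 kcal/mol stands for the one at B3LYP-D3(BJ)/def2-SVP, allowing 1.3 kcal/mol (how far the span above reaches from its median); that margin is on the change of level alone. This step by the rule: -20.0 kcal/mol less 7.5 kcal/mol comes to -27.5 kcal/mol, where B3LYP-D3(BJ)/def2-SVP gives -26.2 kcal/mol; the difference, 1.3 kcal/mol, is inside the margin.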